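`C[C@H:5]1[O:8][C:3](=O)[CH2:4][CH:9]=[C:2]1c1cccc([N+](=O)[O-])c1`

A methyl group and a hydrogen on C5, a phenyl ring with a nitro group in its meta position on C2, a carbonyl oxygen on C3: these are the groups you find on the reacting atoms of this reaction, `C[C@H:5]1[O:8][C:3](=O)[CH2:4][CH:9]=[C:2]1c1cccc([N+](=O)[O-])c1>>C/[CH:5]=[C:2](/c1cccc([N+](=O)[O-])c1)[CH:9]=[CH2:4].O=[C:3]=[O:8]`.

As drawn, from left to right, this step is a retro-hetero-Diels-Alder loss of carbon dioxide from a 3,6-dihydro-2-pyranone to a diene.

What is the starting molecule? It is a six-membered ring of five carbons and one oxygen. Walk round it. O8 joins C5 to the carbonyl carbon C3, and C3 is bonded to the methylene carbon C4. C4 is bonded to C9, which carries one hydrogen. C9 is joined by a double bond to C2, and C2 closes the ring to C5. C5 is the one stereocentre in the molecule.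

Which bonds must change? Two bonds break: C4-C3 and C5-O8. The ring opens at these two places, and C3 leaves with O8 and its carbonyl oxygen. O8-C3 rises to a double bond. Among the four carbons left behind, C4-C9 rises to a double bond, C2-C5 rises to a double bond, and C9-C2 drops to a single bond.

What comes out? You get carbon dioxide, `O=C=O`, and the diene `[CH2:4]=[CH:9]/[C:2](=[CH:5]\C)c1cccc([N+](=O)[O-])c1`, an open chain running C4, C9, C2, C5. C4 is now a terminal methylene end, and C5 bears its methyl group and one hydrogen, with no oxygen on it. The aryl ring stays on C2, its nitro group untouched.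

Barriers from the reactant at its lowest located minimum, in electronic energy, in the gas phase, on geometries optimised at B3LYP-D3(BJ)/def2-SVP.

51.3 kcal/mol at M06-2X/def2-TZVP, 50.3 kcal/mol at ωB97M-V/def2-TZVP: this step's barrier moves by -1.0 kcal/mol between the two.

In its class, 476 steps computed alike, the same change comes to -1.4 kcal/mol in the median and to between -1.8 kcal/mol and -0.9 kcal/mol in eight of ten: this step lies inside that span.

In eight of ten or more of these steps the class's median, added to the barrier at M06-2X/def2-TZVP, gave the barrier at ωB97M-V/def2-TZVP to within 0.5 kcal/mol: on a next step of the class computed alike allow for that much.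

On this step itself 51.3 kcal/mol with the median added gives 49.9 kcal/mol, 0.4 kcal/mol from the 50.3 kcal/mol at ωB97M-V/def2-TZVP: within that allowance.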